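Which bonds are made and lost in the step `C1CC1[N+:5](=[CH2:7])[O-:6].c1coc([C:8]#[N:3])n1>>c1coc([C:8]2=[N:3][CH2:7][N:5](C3CC3)[O:6]2)n1`, and what stands at its reacting atoms?

On the left, the nitrone carries a cyclopropyl group on its nitrogen N5, which has a formal positive charge. N5 also holds the oxygen O6, which has a formal negative charge, and the methylene end C7, which bears two hydrogens and no other group. Beside it stands the nitrile, whose carbon C8 bears an oxazole ring, attached through the ring carbon that lies between that ring's oxygen and its nitrogen. The nitrile nitrogen N3 carries no substituent. As drawn, from left to right, this step is a 1,3-dipolar cycloaddition of a nitrone to a nitrile.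

On the right stands one neutral molecule. Two bonds form, C7-N3 and O6-C8, and they close a five-membered ring of C8, N3, C7, N5 and O6. No bond is drawn as broken outright. What is gone is one bond of a multiple link in each partner: C7-N5 drops to a single bond, and N3-C8 drops to a double bond. The formal charges on N5 and O6 are gone as well. C8 has three neighbours on the product side: the oxazole carbon, N3 and O6. N3 bears no hydrogen.

Each reaction energy is taken between the separate, relaxed molecules of the two sides; all energies are electronic energies in the gas phase; both levels are run on one set of geometries, from B3LYP-D3(BJ)/def2-SVP. This step's reaction energy reads -28.8 kcal/mol at B3LYP-D3(BJ)/def2-SVP and -23.2 kcal/mol at B3LYP-D3(BJ)/def2-TZVP: a shift of +5.6 kcal/mol. For this class (67 counted steps), shifts run from +6.0 kcal/mol to +8.2 kcal/mol in eight cases of ten, with a median of +7.3 kcal/mol; this step, one of those counted, lies under that span. Given a further step of the class, the estimate of the reaction energy at B3LYP-D3(BJ)/def2-TZVP is the value at B3LYP-D3(BJ)/def2-SVP plus 7.3 kcal/mol, allowing 1.3 kcal/mol, as far as that span reaches from the median; what the margin covers is the shift's spread among the counted steps, not the error of either level. Worked on this step, -28.8 kcal/mol plus 7.3 kcal/mol makes -21.5 kcal/mol; the value computed at B3LYP-D3(BJ)/def2-TZVP is -23.2 kcal/mol, 1.7 kcal/mol away, outside the margin.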